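Which ends of these two molecules bond to each other, and how high is the barrier for each pairing?

Let us go slowly and begin with what is drawn. In `CC/[CH:8]=[N+:3](\C)[CH2-:2]` the nitrogen N3 has a formal positive charge and carries a methyl group. It stands between two carbons. C2 is a bare methylene end with a formal negative charge, while C8 is double-bonded to N3 and bears an ethyl group and one hydrogen. In `C[C:9](C)=[CH2:4]` the double bond joins C9, which carries two methyl groups, to C4, a bare methylene end. Each molecule therefore has one substituted end and one unsubstituted end, so two pairings are open.

One path is called substituted carbon at substituted carbon. It is `CC/[CH:8]=[N+:3](\C)[CH2-:2].C[C:9](C)=[CH2:4]>>CC[C@H:8]1[N:3](C)[CH2:2][CH2:4][C:9]1(C)C`, and here C8-C9 and C2-C4 form. The other is called substituted carbon at unsubstituted carbon. It is `CC/[CH:8]=[N+:3](\C)[CH2-:2].C[C:9](C)=[CH2:4]>>CC[C@H:8]1[N:3](C)[CH2:2][C:9](C)(C)[CH2:4]1`, and here C8-C4 and C2-C9 form. In both paths C8-N3 drops to a single bond, and the carbon-carbon double bond between C4 and C9 drops to a single bond too. Each product is a five-membered ring containing the nitrogen. In `CC[C@H:8]1[N:3](C)[CH2:2][CH2:4][C:9]1(C)C` C8 is bonded directly to C9, and in `CC[C@@H:8]1[CH2:4][C:9](C)(C)[CH2:2][N:3]1C` C4 stands between them.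

Now for what one might guess from these drawings. The forecaster reasoned that joining C8 to C9 would press the ethyl group and the two methyl groups against one another at the transition state. It reasoned that the crossed pairing would let each substituted carbon meet a bare partner. The forecaster thought that any electronic bias toward the other pairing would be small with this alkene. The forecaster expected that the substituted carbon at unsubstituted carbon path would have the lower barrier.

Unless the sentence names something else, read every energy as electronic energy at ωB97M-V/def2-TZVP on geometries from B3LYP-D3(BJ)/def2-SVP in the gas phase and every barrier as measured from the separated molecules. As for the two barriers, the blind forecast that the substituted carbon at unsubstituted carbon path would have the lower barrier does not hold: the barrier in electronic energy above the separated molecules at ωB97M-V/def2-TZVP//B3LYP-D3(BJ)/def2-SVP in the gas phase on the substituted carbon at substituted carbon path, -0.4 kcal/mol, and that on the substituted carbon at unsubstituted carbon path, -0.2 kcal/mol, are about the same. The barrier in electronic energy above the separated molecules at ωB97M-V/def2-TZVP//B3LYP-D3(BJ)/def2-SVP in the gas phase of the substituted carbon at unsubstituted carbon path and that of the substituted carbon at substituted carbon path lie 0.2 kcal/mol apart, which counts as about the same. The substituted carbon at substituted carbon path and the substituted carbon at unsubstituted carbon path lie too close to name a winner.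

Next, let us look inside the two transition states. At each of them the reacting atoms C8, N3, C2, C4 and C9 form a ring of five atoms. Charges are IAO charges and bond orders are Wiberg bond orders in the IAO basis, at B3LYP-D3(BJ)/def2-SVP. Setting the two saddle points next to each other, the two paths are about the same in the mean share of their change in bond order that the two forming bonds have made and the charge on C8, all at the transition state. On their place along the reaction path, the transition state is early in both paths.

What about the two forming bonds within each path? C2-C4 and C8-C9 are about equally far along at the transition state of the substituted carbon at substituted carbon path. In the rival path, at the transition state of the substituted carbon at unsubstituted carbon path, C2-C9 and C8-C4 are about equally far along. Put as a single figure for each path, the synchronicity at the transition state of the substituted carbon at unsubstituted carbon path, 0.99, is larger than that at the transition state of the substituted carbon at substituted carbon path, 0.93.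

The charges on the three carbons can be compared as well. The substituted carbon at substituted carbon path shows a charge of -0.31 e on C2 at the transition state of the substituted carbon at substituted carbon path, a charge of 0.00 e on C9 and a charge of -0.32 e on C4. The substituted carbon at unsubstituted carbon path shows a charge of -0.33 e on C2 at the transition state of the substituted carbon at unsubstituted carbon path, a charge of -0.34 e on C4 and a charge of 0.02 e on C9.

At the end of each path stand the two ring products, and the reaction energy in electronic energy between the separate, relaxed molecules of the two sides at ωB97M-V/def2-TZVP//B3LYP-D3(BJ)/def2-SVP in the gas phase on the substituted carbon at unsubstituted carbon path, -77.1 kcal/mol, is lower than that on the substituted carbon at substituted carbon path, -74.4 kcal/mol. Turning back to the barriers once more, the barrier in electronic energy above the separated molecules at B3LYP-D3(BJ)/def2-SVP in the gas phase on the substituted carbon at substituted carbon path, -3.2 kcal/mol, and that on the substituted carbon at unsubstituted carbon path, -2.8 kcal/mol, are about the same.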